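Two new bonds have to be made in `C/[N:6]=[N+:8](\C)[N-:4]c1ccccc1.Br[C:3]#[CH:1]>>C[N:6]1[N:8](C)[N:4](c2ccccc2)[CH:1]=[C:3]1Br`: N6-C3 and N4-C1. The step drawn here, read from left to right, is a 1,3-dipolar cycloaddition of an azimine to an alkyne.

Take the left side first. The azimine `C/[N:6]=[N+:8](\C)[N-:4]c1ccccc1` is an open chain of three nitrogen atoms: N6, N8 and N4. N6 carries a methyl group and is double-bonded to N8. N8 carries the second methyl group and the formal plus charge. N4 carries the phenyl group and the formal minus charge, and a single bond joins it to N8. The partner `[CH:1]#[C:3]Br` is bromoacetylene, a two-carbon alkyne with the triple bond C3-C1. C3 carries the bromine and C1 carries a hydrogen, so the two ends of the alkyne differ, and the two ends of the azimine differ as well.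

Now match the ends as drawn. N6, the end with the methyl group, goes to C3, the carbon with the bromine. N4, the end with the phenyl group, goes to C1, the carbon with the hydrogen. No atom leaves, and no bond in the drawing breaks outright. N6-N8 drops to a single bond, and C3-C1 drops to a double bond. N8-N4 is drawn as a single bond on both sides. At the saddle point the reacting atoms form a ring of five atoms: N6, N8, N4, C1 and C3.

The product `C[N:6]1[C:3](Br)=[CH:1][N:4](c2ccccc2)[N:8]1C` is a closed ring running N6, N8, N4, C1, C3 and back to N6, with no formal charges on the drawing. Each nitrogen keeps its group: a methyl group on N6, a methyl group on N8, the phenyl group on N4. C3 keeps the bromine, which now stands on a ring carbon next to N6 and its methyl group. C1 keeps its hydrogen and stands next to N4 with the phenyl group. The one double bond of the ring is C3-C1.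

Energies are electronic, at B3LYP-D3(BJ)/def2-SVP in the gas phase, counted from the complex of the two partners; how far a bond has come means the share made of its change in Wiberg bond order between the path's two ends. The step has a barrier of 15.6 kcal/mol and a reaction energy of -56.3 kcal/mol. At the saddle point N6-C3 measures 2.23 Å (bond order 0.28) and N4-C1 measures 2.13 Å (bond order 0.33). The 158 steps of its class, computed alike, have a median of 30% for how far the two forming bonds have come at the saddle point, and eight of ten lie between 28% and 32%; here it is 29% on the mean: this step lies at the lower edge of that span, within a point of its end. These steps split at their median reaction energy, -51.5 kcal/mol: the more downhill half has its saddle points at a median of 29%, the other half at 30%: within a point of each other: in this class the two halves do not part; this step is of the more downhill half. Three classes, computed alike and ordered by their median reaction energies, each with that median and, behind it, the median of how far the bonds have come at its saddle points: this step's own class, 158 steps: -51.5 kcal/mol, 30%; 342 steps of the kind a [2+2] cycloaddition of a ketene with a carbonyl compound to a beta-lactone: -30.7 kcal/mol, 34%; 509 steps of the kind a Cope rearrangement: -2.0 kcal/mol, 49%. In this step's class the bonds have come within 2 points of the class's median in eight of ten or more of the steps: so much to allow for on a next step of the class.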